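`CC(=O)c1ccc(-[n:5]2[n:1][n:4][c:6](C)[n:3]2)cc1`

The reactant is built on a five-membered tetrazole ring. A methyl group sits on C6, and N5 carries a phenyl ring with an acetyl group in the para position. N1, N3 and N4 bear no substituent; N3 links N5 to C6, while N1 and N4 form the opposite edge of the ring. The reaction as drawn is `CC(=O)c1ccc(-[n:5]2[n:1][n:4][c:6](C)[n:3]2)cc1>>CC(=O)c1ccc([N-:5][N+:3]#[C:6]C)cc1.[N:1]#[N:4]`. As drawn, from left to right, this step is a loss of dinitrogen from a 2,5-disubstituted tetrazole to a nitrile imine. Two bonds break, C6-N4 and N5-N1. The N1-N4 unit leaves as dinitrogen, and N5, N3 and C6 stay joined. The open fragment is drawn with a negative charge on N5 and a positive charge on N3.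

The forecaster reasoned that the barrier would be paid for by dismantling an aromatic ring and by forming a dipole less stable than the reactant. It thought that the stability of dinitrogen would pay back only late along the path. It reasoned that the para-acetyl group would stabilise the product and the part of the path nearest to it, trimming both quantities. The forecaster judged that the gain from forming dinitrogen would be outweighed by the lost ring and the reactive dipole, so the step should run uphill in electronic energy.

For the numbers that follow, energies are given in electronic energy at ωB97M-V/def2-TZVP//B3LYP-D3(BJ)/def2-SVP in the gas phase, unless something else is named, and a barrier is counted from the minimum at the reactant end of the path. The calculation gives a 45.4 kcal/mol barrier in electronic energy above the minimum at the reactant end of the path at ωB97M-V/def2-TZVP//B3LYP-D3(BJ)/def2-SVP in the gas phase. The blind forecast of 42.0 kcal/mol for the barrier in electronic energy above the minimum at the reactant end of the path at ωB97M-V/def2-TZVP//B3LYP-D3(BJ)/def2-SVP in the gas phase came out 3.4 kcal/mol too low.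

One saddle point carries several such numbers. Keeping the structures of the saddle point and of the minima on both sides as B3LYP-D3(BJ)/def2-SVP gave them, the barrier in electronic energy above the minimum at the reactant end of the path in the gas phase is 37.6 kcal/mol at B3LYP-D3(BJ)/def2-SVP, 37.1 kcal/mol at B3LYP-D3(BJ)/6-31G(d), 46.0 kcal/mol at PBE0-D3(BJ)/def2-SVP and 45.4 kcal/mol at ωB97M-V/def2-TZVP. Changing the functional at a fixed basis set is one such move: set against B3LYP-D3(BJ)/def2-SVP, PBE0-D3(BJ)/def2-SVP//B3LYP-D3(BJ)/def2-SVP raises the barrier, counted from the minimum at the reactant end of the path, by 8.4 kcal/mol, both in electronic energy in the gas phase. Changing the basis set is another: set against B3LYP-D3(BJ)/def2-SVP, B3LYP-D3(BJ)/6-31G(d)//B3LYP-D3(BJ)/def2-SVP moves the barrier, counted from the minimum at the reactant end of the path, by 0.5 kcal/mol, which counts as about the same, both in electronic energy in the gas phase.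

Continuum media come last. Acetonitrile, treated by two models, stands first: going from the gas phase to a conductor-like polarizable continuum model of acetonitrile at B3LYP-D3(BJ)/def2-SVP, in electronic energy, moves the barrier, counted from the minimum at the reactant end of the path, by 0.5 kcal/mol, which counts as about the same. Under its second model, going from the gas phase to the SMD (solvation model based on density) continuum model of acetonitrile at B3LYP-D3(BJ)/def2-SVP, in electronic energy, raises the barrier, counted from the minimum at the reactant end of the path, by 1.4 kcal/mol. Turning to toluene, going from the gas phase to a conductor-like polarizable continuum model of toluene at B3LYP-D3(BJ)/def2-SVP, in electronic energy, moves the barrier, counted from the minimum at the reactant end of the path, by 0.4 kcal/mol, which counts as about the same. Its second model completes the set: going from the gas phase to the SMD (solvation model based on density) continuum model of toluene at B3LYP-D3(BJ)/def2-SVP, in electronic energy, raises the barrier, counted from the minimum at the reactant end of the path, by 1.1 kcal/mol.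

The step ends with a reaction energy of 16.4 kcal/mol in electronic energy between the minima at the two ends of the path at B3LYP-D3(BJ)/def2-SVP in the gas phase. It also carries a reaction energy of 18.3 kcal/mol in electronic energy between the minima at the two ends of the path at ωB97M-V/def2-TZVP//B3LYP-D3(BJ)/def2-SVP in the gas phase. The blind forecast of 26.0 kcal/mol for the reaction energy in electronic energy between the minima at the two ends of the path at ωB97M-V/def2-TZVP//B3LYP-D3(BJ)/def2-SVP in the gas phase came out 7.7 kcal/mol too high.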